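In `ClC(Cl)(Cl)[C:5]([O:9][C@H:7](c1ccoc1)[CH:1]=[CH2:8])=[NH:6]>>ClC(Cl)(Cl)[C:5](=[O:9])[NH:6][CH2:8]/[CH:1]=[CH:7]\c1ccoc1` we have one bond to make and one to break: N6-C8 forms and O9-C7 breaks. Let us read the reactant. C5 carries the trichloromethyl group, is double-bonded to N6 and single-bonded to O9, and O9 joins C5 to C7. C7 bears the furan ring and C1, and C1 is double-bonded to the end carbon C8. Along the way C5-O9 rises to a double bond, N6-C5 drops to a single bond, C7-C1 rises to a double bond and C1-C8 drops to a single bond.

As drawn, from left to right, this step is a [3,3]-sigmatropic rearrangement of an allylic imidate to an amide (the Overman type).

We optimised the saddle point and the minima on both sides at B3LYP-D3(BJ)/def2-SVP in gas phase, and every other level we discuss is a single point on those structures. In the calculation the reacting atoms at the saddle point form a ring of six atoms, in a chair. How high is that saddle point above the reactant? What does each of the other levels give on these same structures? And how far does each one stand from the geometry's own level?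

For the energies, here the level is B3LYP-D3(BJ)/def2-SVP in the gas phase, energies are told in electronic energy and a barrier is measured from the reactant at its lowest located minimum, save where something else is named. We start from the geometry's own level, with a 26.3 kcal/mol barrier above the reactant at its lowest located minimum, in electronic energy at B3LYP-D3(BJ)/def2-SVP in the gas phase. Now we take away the dispersion term and have a 32.1 kcal/mol barrier above the reactant at its lowest located minimum, in electronic energy at B3LYP/def2-SVP//B3LYP-D3(BJ)/def2-SVP in the gas phase. With the dispersion term back and another basis set, the calculation comes to a 24.7 kcal/mol barrier above the reactant at its lowest located minimum, in electronic energy at B3LYP-D3(BJ)/6-31G(d)//B3LYP-D3(BJ)/def2-SVP in the gas phase. Another functional with another basis set brings a 32.2 kcal/mol barrier above the reactant at its lowest located minimum, in electronic energy at ωB97X-D/6-311+G(d,p)//B3LYP-D3(BJ)/def2-SVP in the gas phase. That functional on a further basis set has a 33.9 kcal/mol barrier above the reactant at its lowest located minimum, in electronic energy at ωB97X-D/def2-TZVP//B3LYP-D3(BJ)/def2-SVP in the gas phase. Another functional on that basis set gives a 34.1 kcal/mol barrier above the reactant at its lowest located minimum, in electronic energy at ωB97M-V/def2-TZVP//B3LYP-D3(BJ)/def2-SVP in the gas phase.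

What about the two ends of the path? We take the levels in the same order, and we begin with a -25.2 kcal/mol reaction energy between the reactant and the product, each at its lowest located minimum, in electronic energy at B3LYP-D3(BJ)/def2-SVP in the gas phase. Next on the board is a -21.4 kcal/mol reaction energy between the reactant and the product, each at its lowest located minimum, in electronic energy at B3LYP/def2-SVP//B3LYP-D3(BJ)/def2-SVP in the gas phase. Then we write a -23.6 kcal/mol reaction energy between the reactant and the product, each at its lowest located minimum, in electronic energy at B3LYP-D3(BJ)/6-31G(d)//B3LYP-D3(BJ)/def2-SVP in the gas phase. The next entry is a -23.6 kcal/mol reaction energy between the reactant and the product, each at its lowest located minimum, in electronic energy at ωB97X-D/6-311+G(d,p)//B3LYP-D3(BJ)/def2-SVP in the gas phase. After it we have a -22.6 kcal/mol reaction energy between the reactant and the product, each at its lowest located minimum, in electronic energy at ωB97X-D/def2-TZVP//B3LYP-D3(BJ)/def2-SVP in the gas phase. The row closes with a -20.1 kcal/mol reaction energy between the reactant and the product, each at its lowest located minimum, in electronic energy at ωB97M-V/def2-TZVP//B3LYP-D3(BJ)/def2-SVP in the gas phase.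

Now we set the barriers against the geometry's own level, in the same order. On the dispersion term, at B3LYP-D3(BJ)/def2-SVP, in electronic energy, the D3(BJ) dispersion term lowers the barrier, counted from the reactant at its lowest located minimum, by 5.8 kcal/mol. On the basis set, set against B3LYP-D3(BJ)/def2-SVP, B3LYP-D3(BJ)/6-31G(d)//B3LYP-D3(BJ)/def2-SVP lowers the barrier, counted from the reactant at its lowest located minimum, by 1.6 kcal/mol; both barriers are in electronic energy in the gas phase. For the next functional, set against B3LYP-D3(BJ)/def2-SVP, ωB97X-D/6-311+G(d,p)//B3LYP-D3(BJ)/def2-SVP raises the barrier, counted from the reactant at its lowest located minimum, by 5.9 kcal/mol; both barriers are in electronic energy in the gas phase. With the further basis set on that functional, set against B3LYP-D3(BJ)/def2-SVP, ωB97X-D/def2-TZVP//B3LYP-D3(BJ)/def2-SVP raises the barrier, counted from the reactant at its lowest located minimum, by 7.6 kcal/mol; both barriers are in electronic energy in the gas phase. And at the end of the row, set against B3LYP-D3(BJ)/def2-SVP, ωB97M-V/def2-TZVP//B3LYP-D3(BJ)/def2-SVP raises the barrier, counted from the reactant at its lowest located minimum, by 7.8 kcal/mol; both barriers are in electronic energy in the gas phase.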